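You have two molecules in front of you, so start with what sits on their ends. In `C[N-:2][N+:1]#[C:3]C(F)(F)F` a chain runs from N2 through N1 to C3. N2 carries a methyl group and the formal negative charge, N1 carries the formal positive charge and a triple bond to C3, and C3 carries a trifluoromethyl group. In `COB(OC)[CH:6]=[CH2:7]` the double bond joins C6 to C7. C6 carries a boron atom with two methoxy groups on it, and C7 is a bare methylene end.

What can these ends do? Each end of the chain can meet either carbon of the double bond, and that gives you a fork. One branch is the substituted carbon at nitrogen path, `C[N-:2][N+:1]#[C:3]C(F)(F)F.COB(OC)[CH:6]=[CH2:7]>>COB(OC)[C@@H:6]1[N:2](C)[N:1]=[C:3](C(F)(F)F)[CH2:7]1`. Here C3-C7 forms and N2-C6 forms, and the boron-bearing carbon ends up bonded to the methylated nitrogen. The other branch is the substituted carbon at carbon path, `C[N-:2][N+:1]#[C:3]C(F)(F)F.COB(OC)[CH:6]=[CH2:7]>>COB(OC)[C@H:6]1[C:3](C(F)(F)F)=[N:1][N:2](C)[CH2:7]1`. Here C3-C6 forms and N2-C7 forms, and the boron-bearing carbon ends up bonded to the carbon with the trifluoromethyl group. Each product holds a five-membered ring: `COB(OC)[C@H]1CC(C(F)(F)F)=NN1C` on one branch and `COB(OC)[C@@H]1CN(C)N=C1C(F)(F)F` on the other.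

Which branch would you pick from the structures alone? The forecaster reasoned that the largest frontier coefficient would sit on C3 and that the trifluoromethyl group would sharpen this. It reasoned that the boron atom would draw the largest amplitude of the alkene onto C7. The forecaster argued that large should pair with large, that C3 should meet C7 and that N2 should meet C6. It reasoned that the other branch would bring the trifluoromethyl group and the boron group onto neighbouring carbons. The forecaster expected that the substituted carbon at nitrogen path would have the lower barrier.

Energies are given in electronic energy at ωB97M-V/def2-TZVP//B3LYP-D3(BJ)/def2-SVP in the gas phase and a barrier is counted from the separated molecules, unless something else is named. On the two barriers, the blind forecast that the substituted carbon at nitrogen path would have the lower barrier does not hold: the barrier in electronic energy above the separated molecules at ωB97M-V/def2-TZVP//B3LYP-D3(BJ)/def2-SVP in the gas phase on the substituted carbon at nitrogen path, 1.9 kcal/mol, and that on the substituted carbon at carbon path, 1.4 kcal/mol, are about the same. Set them side by side and the barrier in electronic energy above the separated molecules at ωB97M-V/def2-TZVP//B3LYP-D3(BJ)/def2-SVP in the gas phase of the substituted carbon at carbon path and that of the substituted carbon at nitrogen path lie 0.5 kcal/mol apart, which counts as about the same. The substituted carbon at carbon path and the substituted carbon at nitrogen path lie too close to name a winner.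

Now go inside the two transition states, where the reacting atoms form a ring of five atoms on each path. You need one convention for what comes next: charges are IAO charges and bond orders are Wiberg bond orders in the IAO basis, at B3LYP-D3(BJ)/def2-SVP. How far has each path come at its saddle point? The transition state is early in both paths. To put a figure on that position, the mean share of their change in bond order that the two forming bonds have made at the transition state of the substituted carbon at nitrogen path, 16%, is smaller than that at the transition state of the substituted carbon at carbon path, 22%.

Next question: how evenly are the two new bonds shared out within each path? The synchronicity at the transition state of the substituted carbon at nitrogen path, 0.77, is smaller than that at the transition state of the substituted carbon at carbon path, 0.89. Look at the substituted carbon at carbon path bond by bond, and you find that at the transition state of the substituted carbon at carbon path, N2-C7 and C3-C6 are about equally far along.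

And the charges? Begin at the two ends of the chain: the two paths are about the same in the charge on C3 and the charge on N2, all at the transition state. Then turn to the two carbons of the alkene. The calculation places -0.27 e on C6 at the transition state of the substituted carbon at nitrogen path and -0.26 e on C7. Beside these stand -0.29 e on C6 at the transition state of the substituted carbon at carbon path and -0.24 e on C7.

What about the finished rings? The reaction energy in electronic energy between the separate, relaxed molecules of the two sides at ωB97M-V/def2-TZVP//B3LYP-D3(BJ)/def2-SVP in the gas phase on the substituted carbon at nitrogen path, -73.3 kcal/mol, is higher than that on the substituted carbon at carbon path, -74.9 kcal/mol. Finally, read the same two transition states with the method that produced the geometries: the barrier in electronic energy above the separated molecules at B3LYP-D3(BJ)/def2-SVP in the gas phase on the substituted carbon at nitrogen path, -4.0 kcal/mol, and that on the substituted carbon at carbon path, -4.3 kcal/mol, are about the same.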